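Which bonds have to be made and broken in `C1CC1[C:3]#[N+:8][O-:5].CO[C:2]#[CH:1]>>CO[c:2]1[c:3](C2CC2)[n:8][o:5][cH:1]1`? The step drawn here, read from left to right, is a 1,3-dipolar cycloaddition of a nitrile oxide to an alkyne. Two bonds form: C3-C2 and O5-C1. And which bonds are gone? Look for a link between two labelled atoms on the left that is absent on the right, and you find none. What you do find is a redrawing: C3-N8 and C2-C1 are triple bonds on the left and ring bonds on the right. Now the molecules. What is `[O-:5][N+:8]#[C:3]C1CC1`? It is the nitrile oxide: C3 carries a cyclopropyl group, N8 carries the formal plus charge, and O5, bonded to N8, carries the formal minus charge. What is `[CH:1]#[C:2]OC`? It is the alkyne, with a methoxy group on C2 and a hydrogen on C1. And `CO[c:2]1[cH:1][o:5][n:8][c:3]1C1CC1`? It is one neutral molecule, an isoxazole, whose ring of five atoms runs C2, C3, N8, O5, C1 and back to C2. You can place the substituents from the new bonds: C3-C2 joins the carbon bearing the cyclopropyl group to the carbon bearing the methoxy group, and O5-C1 joins the oxygen to the carbon bearing the hydrogen.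

Reaction energies are differences between the separate, relaxed molecules of the two sides; all energies are electronic energies in the gas phase; both levels are run on one set of geometries, from B3LYP-D3(BJ)/def2-SVP. This step's reaction energy reads -85.1 kcal/mol at B3LYP-D3(BJ)/def2-SVP and -87.6 kcal/mol at ωB97M-V/def2-TZVP: a shift of -2.5 kcal/mol. Within the class, over 231 counted steps, the shift has a median of -3.5 kcal/mol, eight of ten from -4.5 kcal/mol to -2.6 kcal/mol; this step, one of those counted, lies over that span. As to a further step of the class, the reaction energy at ωB97M-V/def2-TZVP is estimated as the one at B3LYP-D3(BJ)/def2-SVP less 3.5 kcal/mol, allowing 1.0 kcal/mol, as far as that span reaches from the median; it is the shift's spread that the margin measures: how near either level comes to the true value is another matter. Applied to this step, the rule turns -85.1 kcal/mol into -88.6 kcal/mol (less 3.5 kcal/mol); the value computed at ωB97M-V/def2-TZVP is -87.6 kcal/mol; the two values lie 1.0 kcal/mol apart, inside the margin; a step beyond the span's end nearer the median can still lie inside the margin, which is the span's longer side.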